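In the reaction `O=[C:7]1[CH:5]=[C:2](C(F)F)[C@H:4]1Cl>>O=[C:7]=[CH:5]/[C:2](C(F)F)=[CH:4]/Cl`, C4 carries a chlorine atom and one hydrogen and is a stereocentre, C7 beside it carries the carbonyl oxygen, and C2 on its other side carries a difluoromethyl group. The step drawn here, read from left to right, is an electrocyclic ring opening of a cyclobutenone to a vinylketene. The reactant is a four-membered cyclic ketone with one carbon-carbon double bond in the ring. That ring runs through C7, C5, C2 and C4, and C5 bears one hydrogen. The product is an open chain in which the oxygen, C7 and C5 make up the ketene unit, and C5 is joined to C2. C7-C4 breaks, and the ring opens. No new connection between two atoms appears on the product side. C7-C5 rises to a double bond and C2-C4 rises to a double bond, while C5-C2 drops to a single bond. In the product, C4 with its chlorine forms one end of the chain and the ketene oxygen the other. The geometries come from B3LYP-D3(BJ)/def2-SVP and stay the same at both levels; a reaction energy is the difference between the minima at the two ends of the path; the comparison is of electronic energies in the gas phase. For this step the calculation gives a reaction energy of -6.8 kcal/mol at B3LYP-D3(BJ)/def2-SVP and of -3.8 kcal/mol at ωB97M-V/def2-TZVP; that is a shift of +3.0 kcal/mol. Among the 127 steps counted for this class, the shift has its median at +3.3 kcal/mol; +1.9 kcal/mol to +5.0 kcal/mol holds eight of ten; this step, one of those counted, lies inside that span. Given a further step of the class, its reaction energy at B3LYP-D3(BJ)/def2-SVP plus 3.3 kcal/mol stands for the one at ωB97M-V/def2-TZVP, with a margin of 1.7 kcal/mol (how far that span reaches from its median); such a margin covers the move from one level to the other and says nothing of the error left at the second. Applied to this step, the rule turns -6.8 kcal/mol into -3.5 kcal/mol (plus 3.3 kcal/mol), against -3.8 kcal/mol at ωB97M-V/def2-TZVP; the difference, 0.3 kcal/mol, is inside the margin.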